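Two bonds have to be made in `CC(=O)[C:2]#[N+:8][O-:4].CN(C)C(=O)[C:7]#[CH:1]>>CC(=O)[c:2]1[n:8][o:4][cH:1][c:7]1C(=O)N(C)C`: C2-C7, which joins the carbon end of the nitrile oxide to the substituted carbon of the alkyne, and O4-C1, which joins the oxygen end of the nitrile oxide to the terminal carbon of the alkyne. One molecule, acetyl nitrile oxide, offers a chain of three reacting atoms: C2 carries the acetyl group through that group's carbonyl carbon and is triple-bonded to N8, N8 bears the formal positive charge and is singly bonded to O4, and O4 bears the formal negative charge. The other molecule is a terminal alkyne: C1 bears a hydrogen, C7 bears the carbonyl carbon of the dimethylamide group, and a triple bond joins C7 and C1. The C2-N8 triple bond drops to a double bond, and the C7-C1 triple bond drops to a double bond. The product is an isoxazole, with a new ring of five atoms. In that ring N8 and O4 carry no formal charge, and C1 bears O4 and a hydrogen. Of this reaction's class 47 reactions are computed by us and summarised on a card (the numbers of one class's reactions, counted together); each is, as drawn, a 1,3-dipolar cycloaddition of a nitrile oxide to an alkyne; without exception they pair a nitrile oxide with a terminal alkyne; the card takes, of each reaction, the path that bonds the substituted carbon of the alkyne to the carbon end of the dipole. A barrier counts from the separated molecules; all energies are electronic, at ωB97M-V/def2-TZVP//B3LYP-D3(BJ)/def2-SVP in the gas phase. On the card the middle eight tenths of the barriers run from 10.7 kcal/mol to 16.7 kcal/mol, around a median of 14.2 kcal/mol. Estimating each member by the median of all the others gives a mean absolute error of 1.9 kcal/mol, and 66% of the members come out within two kcal/mol. Estimated from the other members alone, this reaction's barrier is 14.4 kcal/mol. Calculated, this reaction's barrier is 9.3 kcal/mol. That lies under the lower end of the span of the card's middle eight tenths. The estimate stands 5.1 kcal/mol too high, which is larger than the 1.9 kcal/mol that the card errs by on the mean. At the saddle point, C2-C7 measures 2.20 Å to 2.29 Å in eight of ten of the card's reactions, 2.25 Å by the card's estimate and 2.24 Å in the calculation; O4-C1 measures 2.26 Å to 2.39 Å in eight of ten of the card's reactions, 2.32 Å by the card's estimate and 2.36 Å in the calculation.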